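On seeing `C=C(C)[C:8](O)([OH:7])[CH3:4]` next to `[H]/[N:9]=[N:1]/[H]`, the forecaster thought of a group handover around a ring of six reacting atoms. In the drawn structures N9-H7 forms and C4-N1 forms, while H7-O7 breaks and C4-C8 breaks. The products are `C=C(C)[C:8](O)=[O:7]` and `[NH2:9][NH:1][CH3:4]`.

The forecaster expected the reaction to give off energy, and it reasoned that a strong carbonyl group would be made while the weak second bond of the diazene would be used up. The forecaster expected a costly climb all the same, because a methyl group would have to shift from carbon to nitrogen. It reasoned that C4 would be held in a roughly five-coordinate arrangement with poor overlap. The forecaster thought that the energy given off and a push from O7 should bring the cost down somewhat. It also thought that the second hydroxyl group and the alkenyl group on C8 should help the new carbonyl group. For the geometry, the forecaster reasoned that the motion of the heavy methyl group should set the look of the saddle point, and it expected C4-C8 to be strongly stretched there. The forecaster pictured the proton as the more mobile partner. It expected H7 to be roughly shared between the two atoms and to sit somewhat closer to oxygen. Weighing the energy given off against the stretched carbon-carbon bond, the forecaster judged that the transition state should be central.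

The saddle point and the energies are the RGD1 data set's: electronic energies at B3LYP-D3/TZVP in the gas phase, each side as the set optimised it, each molecule on its own. The set assigned the saddle point to this reaction with a trained classifier and reports no path followed from it at a DFT level. Bond orders (Wiberg, IAO basis) and IAO charges are ours, at B3LYP-D3(BJ)/def2-SVP on the set's geometries.

The methyl group comes up for inspection at once. The optimised saddle point has a C4-C8 distance of 2.18 Å at the transition state. The forecast of 2.15 Å for C4-C8 is 0.03 Å shorter than the calculated value and counts as a hit. On the other side of the methyl carbon the structure shows a C4-N1 distance of 2.42 Å. Then the proton: the geometry places it with an N9-H7 distance of 1.07 Å and an H7-O7 distance of 1.55 Å. On that nitrogen-hydrogen contact: the forecast of 1.35 Å for N9-H7 is 0.28 Å longer than the calculated value.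

The bond orders say how far each of the four bonds has changed. For the proton pair, N9-H7 stands at 78% of its change in bond order, and H7-O7 stands at 80% of its change in bond order. For the methyl pair, C4-C8 stands at 54% of its change in bond order, and C4-N1 stands at 30% of its change in bond order. At the transition state, C4-C8 is less advanced than N9-H7. On average the four forming and breaking bonds stand at 60% of their change in bond order at the transition state. As to where the saddle point sits between the two sides, the blind forecast that the transition state would be central does not hold: the transition state is late.

Now the energies. The calculation finds a -27.4 kcal/mol reaction energy. The way back has a reverse barrier of 75.0 kcal/mol above the separate products. In the forward direction the computed climb is a barrier above the separate reactants that comes to 47.7 kcal/mol. The blind forecast of 55.0 kcal/mol for the barrier lies 7.3 kcal/mol over the calculated value. A second calculation, at the more reliable ωB97M-V/def2-TZVP//B3LYP-D3(BJ)/def2-SVP and with each molecule at its lowest located minimum, gives this step a forward barrier of 65.7 kcal/mol and a reaction energy of -18.4 kcal/mol.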